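The bonds that change in `COC(=O)[C:4]#[N+:2][S-:1].COC(=O)[C:8]#[C:3]c1ccccc1>>COC(=O)[c:4]1[n:2][s:1][c:3](-c2ccccc2)[c:8]1C(=O)OC`: C4-C8 and S1-C3 form, and the two triple bonds, C4-N2 and C8-C3, end up as bonds of the ring. Nothing on the drawing breaks outright. S1 starts as the terminal atom of the chain through N2 and C4, and the alkyne brings C3, which carries the phenyl group, and C8, which carries an ester group. Another ester group stands on C4. The new ring has five atoms: C4, N2, S1, C3 and C8.

As drawn, from left to right, this step is a 1,3-dipolar cycloaddition of a nitrile sulfide to an alkyne.

The saddle point and the minima on both sides were optimised at B3LYP-D3(BJ)/def2-SVP, and each other level in these notes is a single-point energy on those geometries. Open questions: how high is the saddle point above the separated molecules, how much energy separates the two sides, and how far do those two numbers differ from one level to another?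

What follows is electronic energy at B3LYP-D3(BJ)/def2-SVP in the gas phase wherever nothing else is named, with each barrier counted from the separated molecules.

Start with the geometry's own level. The climb to the optimised saddle point comes out as a 2.7 kcal/mol barrier in electronic energy above the separated molecules at B3LYP-D3(BJ)/def2-SVP in the gas phase. Between the two sides the calculation has a -84.9 kcal/mol reaction energy in electronic energy between the separate, relaxed molecules of the two sides at B3LYP-D3(BJ)/def2-SVP in the gas phase.

Next, one change of basis set, with the name of the method kept. On the same geometries the calculation gives a 6.2 kcal/mol barrier in electronic energy above the separated molecules at B3LYP-D3(BJ)/def2-TZVP//B3LYP-D3(BJ)/def2-SVP in the gas phase. For the two sides there is a -80.9 kcal/mol reaction energy in electronic energy between the separate, relaxed molecules of the two sides at B3LYP-D3(BJ)/def2-TZVP//B3LYP-D3(BJ)/def2-SVP in the gas phase. Set against B3LYP-D3(BJ)/def2-SVP, B3LYP-D3(BJ)/def2-TZVP//B3LYP-D3(BJ)/def2-SVP raises the barrier, counted from the separated molecules, by 3.5 kcal/mol, both in electronic energy in the gas phase.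

Now keep that basis set and change the name of the method. The saddle point now stands at a 5.8 kcal/mol barrier in electronic energy above the separated molecules at PBE0-D3(BJ)/def2-TZVP//B3LYP-D3(BJ)/def2-SVP in the gas phase. The two sides are separated by a -93.1 kcal/mol reaction energy in electronic energy between the separate, relaxed molecules of the two sides at PBE0-D3(BJ)/def2-TZVP//B3LYP-D3(BJ)/def2-SVP in the gas phase. Set against B3LYP-D3(BJ)/def2-SVP, PBE0-D3(BJ)/def2-TZVP//B3LYP-D3(BJ)/def2-SVP raises the barrier, counted from the separated molecules, by 3.1 kcal/mol, both in electronic energy in the gas phase.

Same basis set again, another name. On those geometries the calculation has a 6.5 kcal/mol barrier in electronic energy above the separated molecules at ωB97M-V/def2-TZVP//B3LYP-D3(BJ)/def2-SVP in the gas phase. Across the step it has a -93.4 kcal/mol reaction energy in electronic energy between the separate, relaxed molecules of the two sides at ωB97M-V/def2-TZVP//B3LYP-D3(BJ)/def2-SVP in the gas phase. Set against B3LYP-D3(BJ)/def2-SVP, ωB97M-V/def2-TZVP//B3LYP-D3(BJ)/def2-SVP raises the barrier, counted from the separated molecules, by 3.9 kcal/mol, both in electronic energy in the gas phase.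

The remaining two levels share one name and differ in basis set. Take the first of them. Here the saddle point stands at a 9.1 kcal/mol barrier in electronic energy above the separated molecules at ωB97X-D/6-311+G(d,p)//B3LYP-D3(BJ)/def2-SVP in the gas phase. The two sides come to a -87.4 kcal/mol reaction energy in electronic energy between the separate, relaxed molecules of the two sides at ωB97X-D/6-311+G(d,p)//B3LYP-D3(BJ)/def2-SVP in the gas phase. Set against B3LYP-D3(BJ)/def2-SVP, ωB97X-D/6-311+G(d,p)//B3LYP-D3(BJ)/def2-SVP raises the barrier, counted from the separated molecules, by 6.4 kcal/mol, both in electronic energy in the gas phase.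

That leaves the other one. On the same geometries it has a 10.2 kcal/mol barrier in electronic energy above the separated molecules at ωB97X-D/def2-TZVP//B3LYP-D3(BJ)/def2-SVP in the gas phase. For the two sides it has a -88.5 kcal/mol reaction energy in electronic energy between the separate, relaxed molecules of the two sides at ωB97X-D/def2-TZVP//B3LYP-D3(BJ)/def2-SVP in the gas phase. Set against B3LYP-D3(BJ)/def2-SVP, ωB97X-D/def2-TZVP//B3LYP-D3(BJ)/def2-SVP raises the barrier, counted from the separated molecules, by 7.5 kcal/mol, both in electronic energy in the gas phase.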